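`Fc1cccc([N:7]=[N+:6]=[N-:8])c1.CO/[CH:2]=[CH:4]/C`

Bonds first. N7-C2 and N8-C4 have to be made, and I write the step out to keep the atoms straight: `Fc1cccc([N:7]=[N+:6]=[N-:8])c1.CO/[CH:2]=[CH:4]/C>>CO[C@H:2]1[N:7](c2cccc(F)c2)[N:6]=[N:8][C@@H:4]1C`. I read the azide `Fc1cccc([N:7]=[N+:6]=[N-:8])c1` along its chain. N7 carries the fluorinated ring, N6 stands in the middle with the formal plus charge, and N8 is the terminal nitrogen with the formal minus charge. I read the alkene `CO/[CH:2]=[CH:4]/C` the same way. C2 carries the methoxy group and C4 carries the methyl group. N7 and N8 are the two ends of the azide chain, and C2 and C4 are the two ends of the alkene double bond. N7 has to reach the methoxy carbon, and N8 has to reach the methyl carbon. I commit to these labels now and keep them.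

As drawn, from left to right, this step is a 1,3-dipolar cycloaddition of an azide to an alkene.

The drawing shows more. C2-C4 drops to a single bond. N7-N6 drops to a single bond. The product `CO[C@H:2]1[N:7](c2cccc(F)c2)[N:6]=[N:8][C@@H:4]1C` holds a five-membered ring. In that drawing, C2 is joined to N7 and to C4, C4 is joined to N8, and N6 links N7 and N8.

Now I fix my terms. The setting, unless another is named: electronic energy, B3LYP-D3(BJ)/def2-SVP, the gas phase, with a barrier measured from the complex of the two partners. By bond order is meant the Wiberg bond order in the IAO basis, by charge the IAO charge.

I take the path from the reactant end. Where does the transition state lie? The transition state is reached at 37% of the stretch of the path in which the bonds change. I stop there and look at N7 facing C2 and N8 facing C4. The point at 37% of the stretch of the path in which the bonds change has an electronic energy at B3LYP-D3(BJ)/def2-SVP in the gas phase of 19.4 kcal/mol above the complex of the two partners, with 2.30 Å for N7-C2 (bond order 0.23), 2.06 Å for N8-C4 (0.41). How high is that saddle point? The calculation gives a barrier that comes to 19.4 kcal/mol above the complex of the two partners, in electronic energy at B3LYP-D3(BJ)/def2-SVP in the gas phase. Beside it stands a barrier that comes to 24.3 kcal/mol above the complex of the two partners, in electronic energy at ωB97M-V/def2-TZVP//B3LYP-D3(BJ)/def2-SVP in the gas phase.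

How do I class this transition state? Judged by how far the bond changes have come at the transition state, 33% on average (under 40% early, over 60% late), the transition state is early; the per cent of the stretch says where it lies on the way, which is another measure. Which of N7-C2 and N8-C4 has come further there? At the transition state, N8-C4 is further along than N7-C2. Do the two bonds change together or one after the other? Along the path N7-C2 lags behind N8-C4. Where is each one half changed? N8-C4 is half changed at 42% of the stretch of the path in which the bonds change. N7-C2 is half changed at 63% of that stretch. I note one thing about the profile as a whole. The path has a single stage.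

I walk on along the path and keep my eye on the same two pairs of atoms, N7 with C2 and N8 with C4. The point at 77% of the stretch of the path in which the bonds change has an electronic energy at B3LYP-D3(BJ)/def2-SVP in the gas phase of 3.2 kcal/mol above the complex of the two partners, with 1.90 Å for N7-C2 (bond order 0.63), 1.53 Å for N8-C4 (0.93). The point at 77% of that stretch is not the path's end: its energy stands 26.2 kcal/mol above the minimum at the product end of the path. I close with a reaction energy of -23.0 kcal/mol between the minima at the two ends of the path, in electronic energy at B3LYP-D3(BJ)/def2-SVP in the gas phase.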